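One position changes in this series and nothing else: the group carried by the methylene carbon of the alkyne. Four groups are tried there: difluoromethyl, fluoro, oxazol-2-yl and trifluoromethyl. Before any energy can be weighed, a sceptic has to know what the reaction is, and one member as drawn will show it, the difluoromethyl one: `CCC/[C:4](C)=[S+:6]/[O-:1].FC(F)C[C:8]#[CH:3]>>CCC[C@:4]1(C)[S:6][O:1][CH:3]=[C:8]1CC(F)F`.

What is common to all four? The partner of the alkyne never changes: `CCC/[C:4](C)=[S+:6]/[O-:1]`. Its carbon C4 carries a methyl and a propyl group and is doubly bonded to the positively charged sulfur S6, which in turn carries the negatively charged oxygen O1. The alkyne `[CH:3]#[C:8]CC(F)F` brings a terminal triple bond, with C3 at the end that bears hydrogen and C8 at the inner end. Two bonds form, C4-C8 and O1-C3, and the reacting atoms C4, S6, O1, C3 and C8 form a ring of five atoms at the transition state. In the product `CCC[C@:4]1(C)[S:6][O:1][CH:3]=[C:8]1CC(F)F`, C4-S6 drops to a single bond, and C3 and C8 are joined by a double bond.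

What differs, then, and where does it sit relative to those atoms? The other three alkynes are `[CH:3]#[C:8]CF`, `[CH:3]#[C:8]Cc1ncco1` and `[CH:3]#[C:8]CC(F)(F)F`. In each of the four, the varied group hangs on the methylene bonded to C8, one carbon away from that reacting atom. The fluoro member has its fluorine directly on the methylene. The difluoromethyl and trifluoromethyl members place a further carbon there, bearing two and three fluorines. The oxazol-2-yl member joins the methylene to a five-membered ring through the ring carbon between oxygen and nitrogen, and it has no fluorine at all. As drawn, three members carry fluorine and one carries a ring, while the atoms that take up the new bonds are common to all four.

Does a change at that distance alter the climb at all? Answering that takes energies, and a convention for them: energies are given in electronic energy at ωB97M-V/def2-TZVP//B3LYP-D3(BJ)/def2-SVP in the gas phase and a barrier is counted from the separated molecules, unless something else is named. In the calculation, in rising order of the barrier in electronic energy above the separated molecules at ωB97M-V/def2-TZVP//B3LYP-D3(BJ)/def2-SVP in the gas phase: the fluoro member, 24.1 kcal/mol, and the oxazol-2-yl member, 24.1 kcal/mol, about the same; the trifluoromethyl member, 25.3 kcal/mol, and the difluoromethyl member, 25.6 kcal/mol, about the same. How wide is that spread? The series spans a range of 1.5 kcal/mol between the lowest and the highest value of the barrier in electronic energy above the separated molecules at ωB97M-V/def2-TZVP//B3LYP-D3(BJ)/def2-SVP in the gas phase in the series.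

A list of barriers alone tells a sceptic nothing about what travels with them. Which other quantity changes from member to member? The reaction energy is the one to check, and it has to be seen for all four before anything is claimed. Across the series, in rising order of the reaction energy in electronic energy between the separate, relaxed molecules of the two sides at ωB97M-V/def2-TZVP//B3LYP-D3(BJ)/def2-SVP in the gas phase: the fluoro member, -51.0 kcal/mol; the oxazol-2-yl member, -49.6 kcal/mol; the trifluoromethyl member, -47.3 kcal/mol, and the difluoromethyl member, -47.2 kcal/mol, about the same. Does the reaction energy go along with the barrier here?

Among the four members, in every pair that differs in both, the lower barrier in electronic energy above the separated molecules at ωB97M-V/def2-TZVP//B3LYP-D3(BJ)/def2-SVP in the gas phase goes with the lower reaction energy between the separate, relaxed molecules of the two sides.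

The two new bonds at the transition state are the next thing to examine. For bonds and atoms from here on, the charges are IAO charges and the bond orders are of Wiberg's kind, in the IAO basis, at B3LYP-D3(BJ)/def2-SVP. How far have C4-C8 and O1-C3 come? The transition state is early in all four members. A verdict of that kind needs figures behind it. On average the two forming bonds stand at 32% of their change in bond order at the transition state of the difluoromethyl member, and on average the two forming bonds stand at 31% of their change in bond order at the transition state of the fluoro member. On average the two forming bonds stand at 31% of their change in bond order at the transition state of the oxazol-2-yl member, and on average the two forming bonds stand at 31% of their change in bond order at the transition state of the trifluoromethyl member.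

A mean can hide a gap, though. Does one new bond run ahead of the other in any member? At the transition state of the difluoromethyl member, O1-C3 and C4-C8 are about equally far along, and O1-C3 and C4-C8 are about equally far along at the transition state of the fluoro member. For the remaining two members, C4-C8 and O1-C3 are about equally far along at the transition state of the oxazol-2-yl member, and O1-C3 and C4-C8 are about equally far along at the transition state of the trifluoromethyl member.

Does the varied group leave any trace on the reacting atom nearest to it? The optimised structures carry -0.10 e on C8 at the transition state of the difluoromethyl member and -0.12 e on C8 at the transition state of the fluoro member. Beside these stand -0.11 e on C8 at the transition state of the oxazol-2-yl member and -0.11 e on C8 at the transition state of the trifluoromethyl member.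

One check remains, a single figure for how evenly the bonds change in each member. The calculation assigns a synchronicity of 1.00 at the transition state of the difluoromethyl member and a synchronicity of 0.95 at the transition state of the fluoro member. The other two members show a synchronicity of 0.99 at the transition state of the oxazol-2-yl member and a synchronicity of 0.99 at the transition state of the trifluoromethyl member.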